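`C[C:8](CO)=[CH2:2].CC(C)[C:3](=[O:6])[O:5][OH:10]>>C[C@:8]1(CO)[CH2:2][O:10]1.CC(C)[C:3]([OH:6])=[O:5]`

`C[C:8](CO)=[CH2:2].Fc1c(F)c(F)c([C:3](=[O:6])[O:5][OH:10])c(F)c1F>>C[C@:8]1(CO)[CH2:2][O:10]1.Fc1c(F)c(F)c([C:3]([OH:6])=[O:5])c(F)c1F`

The two reactions shown share their class: either one, taken from left to right as drawn, is an epoxidation of an alkene by a peracid (the Prilezhaev reaction).

The isopropyl member has an isopropyl group on C3 where the pentafluorophenyl member has a pentafluorophenyl group, and that is the one change between the two structures. The left-hand side of each reaction holds two molecules. One is the alkene, with C2 as its methylene end, double-bonded to C8, which carries a methyl group and a hydroxymethyl group. The other is the peracid, in which C3 holds O6 by a double bond and O5 by a single bond, O5 is joined to O10, and O10 carries H10. The right-hand side also holds two molecules: an epoxide with a three-membered ring, and a carboxylic acid. In both members, C2-O10, C8-O10 and H10-O6 are new on the right-hand side, while O10-H10 and O10-O5 are gone. C2-C8 drops to a single bond, as does C3-O6, and O5-C3 rises to a double bond. The changed group is bonded directly to C3 on both sides, so it stands on an atom whose bonds change: in the peracid on the left-hand side and in the carboxylic acid on the right-hand side. The alkene and the epoxide hold no part of it.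

Reaction energies are ranked with their signs, the more negative being the lower, and not ranked at 1.0 kcal/mol or less apart; neither kind of energy has structures of its own: structures and harmonic frequencies are those of B3LYP-D3(BJ)/def2-SVP; neither the level nor the medium changes: each number is a reaction energy at B3LYP-D3(BJ)/def2-SVP in the gas phase; for both members the reaction energy is taken between the separate, relaxed molecules of the two sides, right-hand side less left-hand side; a molecule's zero-point-corrected energy takes in, beside the electronic energy, the energy that its harmonic vibrations keep at absolute zero.

In electronic energy, -51.9 kcal/mol is computed as the reaction energy of the isopropyl member, -53.7 kcal/mol as that of the pentafluorophenyl member; the difference comes to 1.8 kcal/mol, and the lower value belongs to the pentafluorophenyl member.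

In the zero-point-corrected energy the isopropyl member shows a reaction energy of -50.3 kcal/mol, the pentafluorophenyl member one of -51.9 kcal/mol; the pentafluorophenyl member's reaction energy is the lower of the two, by 1.6 kcal/mol.

On paper, the pentafluorophenyl member's reaction forwards and the isopropyl member's backwards add up to an exchange, whose energy is the pentafluorophenyl member's reaction energy less the isopropyl member's.

The isopropyl member's reaction energy shifts by +1.6 kcal/mol between electronic energy and the zero-point-corrected energy; the pentafluorophenyl member's shifts by +1.8 kcal/mol: the difference goes from -1.8 kcal/mol to -1.6 kcal/mol, a change of 0.2 kcal/mol.

For 570 pairs from 412 reactions of the class, 0.1 kcal/mol is the median size of a difference's change, 1.5 kcal/mol that of a reaction energy's shift; in eight pairs out of ten the change is 0.2 kcal/mol or less; a lower member can be named in electronic energy in 314 pairs: in the zero-point-corrected energy the same member is lower in 288, the other in none, and the call is too close in 26; that count includes this pair.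

Looking ahead to the next pair of this class, carry the difference in electronic energy over unchanged; eight times out of ten the difference in the zero-point-corrected energy lies within 0.2 kcal/mol of that; the ranking is kept in 288 of 314 ranked pairs; one reaction energy alone shifts by 1.5 kcal/mol in the median, at least double the 0.1 kcal/mol of a difference; the 0.2 kcal/mol reflects how the differences scatter, not how accurate the harmonic treatment is.

This pair's own difference changes by 0.2 kcal/mol between the two settings, within the rule's 0.2 kcal/mol; the ranking is the same both times: the pentafluorophenyl member lies lower in electronic energy and in the zero-point-corrected energy.

How often such an estimate holds was counted on some computed cases of the class; for further cases it may hold less often.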